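Notes to self on the silyl shift in `C[Si:5](C)(C)[CH2:8][C:9](Oc1ccccc1)=[O:6]`, going to `C[Si:5](C)(C)[O:6][C:9](Oc1ccccc1)=[CH2:8]`. Reading the drawn reactant: Si5 carries three methyl groups and the methylene carbon C8. C8 is bonded to the ester carbon C9, and C9 bears the carbonyl oxygen O6 and a phenoxy group. In the product Si5 still has its three methyl groups but now sits on O6, and C8 is a terminal methylene. The bookkeeping is short. Si5-O6 forms. Si5-C8 breaks. C8-C9 rises to a double bond, and C9-O6 drops to a single bond. The phenoxy group stays on C9 throughout.

What would one say from the structures alone? The forecaster reasoned that silicon could take on a fifth neighbour. It expected O6 to engage Si5 while the bond to C8 was still largely there, so that Si5-O6 would change before Si5-C8. The forecaster thought the five-coordinate arrangement would be the saddle point itself and no minimum, so the path should run in one stage. The forecaster argued that trading the silicon-carbon bond for a stronger silicon-oxygen bond should pull the transition state forward, but that the spread-out geometric change should balance this, and the guess was central. On the height, the forecaster judged that the phenoxy group would weaken O6 as a donor and raise the cost, while long bonds to silicon should make the small cyclic arrangement tolerable.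

Now along the computed path. Conventions once, to keep these notes readable: energies are given in electronic energy at B3LYP-D3(BJ)/def2-SVP in the gas phase, unless something else is named, and a barrier is counted from the minimum at the reactant end of the path. Also, bond orders are Wiberg bond orders in the IAO basis and charges are IAO charges.

The thing to watch at each stop is the pair of distances from Si5, one to O6 and one to C8. On the reactant side of the top, at 26% of the stretch of the path in which the bonds change the electronic energy at B3LYP-D3(BJ)/def2-SVP in the gas phase is 30.1 kcal/mol above the minimum at the reactant end of the path, with Si5-O6 at 2.23 Å (bond order 0.16), Si5-C8 at 2.07 Å (0.68).

Where is the top? In the calculation the transition state comes at 56% of the stretch of the path in which the bonds change. The climb comes out as a barrier of 40.4 kcal/mol in electronic energy above the minimum at the reactant end of the path at B3LYP-D3(BJ)/def2-SVP in the gas phase. A single-point check on the same geometries gives a barrier of 36.8 kcal/mol in electronic energy above the minimum at the reactant end of the path at ωB97M-V/def2-TZVP//B3LYP-D3(BJ)/def2-SVP in the gas phase. Regarding the height, the blind forecast of 32.0 kcal/mol for the barrier in electronic energy above the minimum at the reactant end of the path at B3LYP-D3(BJ)/def2-SVP in the gas phase lies 8.4 kcal/mol under the calculated value.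

Past the top, look at the same two distances again, now on the product side: at 73% of the stretch of the path in which the bonds change the electronic energy at B3LYP-D3(BJ)/def2-SVP in the gas phase is 36.2 kcal/mol above the minimum at the reactant end of the path, with Si5-O6 at 1.87 Å (bond order 0.54), Si5-C8 at 2.53 Å (0.15).

How are the two silicon bonds timed against each other? For the new bond, Si5-O6 reaches half of its change at 54% of the stretch of the path in which the bonds change. For the old one, Si5-C8 reaches half of its change at 52% of that stretch. Turning to the sequence: the blind forecast that Si5-O6 would change before Si5-C8 along the path stays open: the calculation does not settle it.

Is there any stop on the way? The forecast that the path would run in one stage holds: the path runs in one stage.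

Last item, the place of the saddle point: the forecast that the transition state would be central holds: judged by how far the bond changes have come, the transition state is central.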